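I start with the drawing: `O=[C:1]=[C:7](F)F.CC(C)(C(F)(F)F)[C:2]#[CH:6]>>CC(C)(C(F)(F)F)[C:2]1=[CH:6][C:7](F)(F)[C:1]1=O`. Two fluorines sit on C7. C1 carries the oxygen, and C1 and C7 share a double bond. C2 is the inner alkyne carbon. It carries a carbon with two methyl groups and a trifluoromethyl group. C6 is the alkyne end and bears one hydrogen. Partner A is `O=[C:1]=[C:7](F)F`, which bears C1 and C7, and partner B is `[CH:6]#[C:2]C(C)(C)C(F)(F)F`, which bears C2 and C6. The step drawn here, read from left to right, is a [2+2] cycloaddition of a ketene with an alkyne to a cyclobutenone.

Now the bookkeeping. Two bonds form: C7-C6 and C1-C2. C7-C1 drops to a single bond. C2-C6 is triple on the left of the drawing and double on the right. The product holds a four-membered ring.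

That leaves me with open questions. Do the two new bonds grow in step? Which partner gives electrons? How high is the climb, and where does the step end?

I go to the transition state. How long are the new bonds there? The optimised structure has C7-C6 at 2.73 Å and C1-C2 at 1.96 Å at the transition state. For scale, the path ends with C7-C6 measuring 1.52 Å at the product end of the path and C1-C2 measuring 1.50 Å.

Lengths alone are not enough for me, and I want bond orders too. I fix the terms now: the bond orders are of Wiberg's kind, in the IAO basis and the charges are IAO charges, at B3LYP-D3(BJ)/def2-SVP. At the saddle point, the new bonds carry a bond order of 0.09 for C7-C6 at the transition state and a bond order of 0.34 for C1-C2. The bonds drawn as multiple carry a bond order of 1.47 for C7-C1 and a bond order of 2.47 for C2-C6.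

Which of the two new bonds has come further? C7-C6 has made 9% of its change in bond order, and C1-C2 has made 33% of its change in bond order. I commit to the sequence next: along the path C1-C2 changes before C7-C6. What shape does the path take? The path runs in two stages through a single transition state, with no minimum between them. Where does the saddle point lie between the two ends? This is an early transition state, and the two forming bonds have made 21% of their change in bond order on average at the transition state.

Next, the electrons. I compare the two frontier pairings. The gap from the HOMO of partner A to the LUMO of partner B at B3LYP-D3(BJ)/def2-SVP, 7.3 eV, is larger than the gap from the HOMO of partner B to the LUMO of partner A at B3LYP-D3(BJ)/def2-SVP, 5.0 eV. Then I check the charge on each partner. Partner B has given up 0.22 e of charge at the transition state, and partner A has taken up 0.22 e of charge at the transition state.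

Only now do I turn to energy. What follows is free energy (low modes after Grimme, 1 M) at PBE0-D3(BJ)/def2-TZVP on geometries from B3LYP-D3(BJ)/def2-SVP in the gas phase, with each barrier counted from the separated molecules, wherever nothing else is named. The climb comes out as a 15.0 kcal/mol barrier above the separated molecules, in free energy (low modes after Grimme, 1 M) at PBE0-D3(BJ)/def2-TZVP//B3LYP-D3(BJ)/def2-SVP in the gas phase. Where does the step end? The calculation closes it with a reaction energy that comes to -63.4 kcal/mol between the separate, relaxed molecules of the two sides, in free energy (low modes after Grimme, 1 M) at PBE0-D3(BJ)/def2-TZVP//B3LYP-D3(BJ)/def2-SVP in the gas phase.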